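`C[C:5](C)=[S+:1][O-:9].O=C/[CH:8]=[CH:2]/c1ccco1`

Begin with the ring of five reacting atoms at the saddle point, C5, S1, O9, C8 and C2, and with the reaction that holds them: `C[C:5](C)=[S+:1][O-:9].O=C/[CH:8]=[CH:2]/c1ccco1>>C[C:5]1(C)[S:1][O:9][C@H:8](C=O)[C@H:2]1c1ccco1`. What do you have on the left? One partner is a short chain of three atoms. C5 carries two methyl groups and is doubly bonded to S1, and S1, with a formal positive charge, is singly bonded to O9, with a formal negative charge. The other partner is an aldehyde with a carbon-carbon double bond, C2-C8, in its chain: C8 bears the formyl group and C2 bears the furan ring.

What do you have on the right? You have one neutral molecule, and you can count its ring of five atoms yourself: C5, S1, O9, C8, C2 and back to C5. Which ends have met? Read the product: C5 is bonded to C2, the carbon with the furan ring, and O9 is bonded to C8, the carbon with the formyl group. So C5-C2 forms and O9-C8 forms, and these are the two new bonds of the step. C5-S1 drops to a single bond, and so does C2-C8.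

What does each atom look like on the right? C5 keeps both methyl groups and has four single bonds, to the two methyl carbons, S1 and C2. S1 is left with two single bonds, to C5 and O9. Each of C2 and C8 keeps its hydrogen and is a stereocentre in the product. The furan ring and the formyl group stand outside the new ring, drawn the same on both sides. The saddle point itself is exo, and in it the formyl group's carbonyl is s-cis to the reacting C2-C8 double bond.

How high is the barrier to this ring closure? No structure was relaxed in a solvent: each number there rests on single points at the gas-phase geometries and is set against the gas phase; energies are electronic, at B3LYP-D3(BJ)/def2-SVP, the barrier counted from the complex of the two partners; 0.5 kcal/mol or less counts as about the same. The calculation finds a barrier of 20.4 kcal/mol in the gas phase. The conductor-like model raises the barrier by 2.3 kcal/mol in acetonitrile and raises it by 1.2 kcal/mol in toluene. Keep the drawn chain in view, with C5 at one end and O9 at the other. SMD raises the barrier by 1.6 kcal/mol in acetonitrile and raises it by 0.9 kcal/mol in toluene. The two continuum models part most for acetonitrile: SMD gives a barrier 0.7 kcal/mol lower than the conductor-like model. Charges are IAO charges. The labelled atoms are C5, S1 and O9 of the three-atom chain and C2 and C8 of the aldehyde's double bond, and at them C5-C2 and O9-C8 form, C5-S1 drops to a single bond, and so does C2-C8. Signs aside, the labelled atoms bear 0.53 e less charge at the transition state than at the reactant end of the path. Take 100 steps computed alike whose labelled atoms bear over 0.10 e less charge, signs aside, at the transition state: acetonitrile in the conductor-like model lowers the barrier in 31 of them, leaves it about the same in 35 and raises it in 34; this step is among the 34 with the higher barrier; in SMD acetonitrile raises this step's barrier. Oxidised sulfur needs a larger basis than def2-SVP. This step's gas-phase barrier is better taken from ωB97M-V/def2-TZVP, which on the same geometries gives 27.5 kcal/mol.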